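In `C=CC[N+:5](=[CH2:7])[O-:2].CN(C)C(=O)[CH:8]=[CH2:9]>>C=CC[N:5]1[CH2:7][C@H:8](C(=O)N(C)C)[CH2:9][O:2]1` the nitrone `C=CC[N+:5](=[CH2:7])[O-:2]` meets the alkene `[CH2:9]=[CH:8]C(=O)N(C)C`. The nitrone carbon C7 bears two hydrogens, N5 bears an allyl group, and O2 carries the formal negative charge. The alkene has a dimethylcarbamoyl group on C8, and C9 is a methylene end. The second member, with `[CH2:9]=[CH:8]OC(C)C`, has an isopropoxy group on C8 and is otherwise alike. The one change sits on an atom that gains a bond: C7-C8 forms at C8, and O2-C9 closes at its neighbour C9. The product `C=CCN1C[C@H](C(=O)N(C)C)CO1` has a ring of five atoms.

The forecaster reasoned that the dimethylcarbamoyl group would act as a conjugating acceptor. It reasoned that O2 would seek C9 and that C7 would seek C8, the pairing drawn here. The forecaster judged the isopropoxy group to be a strong donor. Such a donor should favour the opposite pairing, with C7 on C9 and O2 on C8. The forecaster concluded that the isopropoxy group would work against the required polarization. The forecaster concluded that the dimethylcarbamoyl member would have the lower barrier by a definite gap.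

Unless something else is named, an energy here is an electronic energy at ωB97M-V/def2-TZVP on geometries from B3LYP-D3(BJ)/def2-SVP in the gas phase and a barrier is counted from the separated molecules. The blind forecast that the dimethylcarbamoyl member would have the lower barrier holds: the barrier in electronic energy above the separated molecules at ωB97M-V/def2-TZVP//B3LYP-D3(BJ)/def2-SVP in the gas phase for the isopropoxy member, 17.1 kcal/mol, is higher than that for the dimethylcarbamoyl member, 4.1 kcal/mol. As to the size of the difference, the blind forecast of 4.0 kcal/mol for the gap by which the dimethylcarbamoyl member would lie below the other, both barriers taken in electronic energy above the separated molecules at ωB97M-V/def2-TZVP//B3LYP-D3(BJ)/def2-SVP in the gas phase, came out 9.0 kcal/mol too small. In the calculation, the barrier in electronic energy above the separated molecules at ωB97M-V/def2-TZVP//B3LYP-D3(BJ)/def2-SVP in the gas phase of the isopropoxy member lies 13.0 kcal/mol above that of the dimethylcarbamoyl member.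

Both transition states are endo, and the dimethylcarbamoyl member is s-cis at its carbonyl group. Bond orders are Wiberg bond orders in the IAO basis, at B3LYP-D3(BJ)/def2-SVP. The transition state is central in both members. The varied group stands on C8. The bond to ask about next is C7-C8. The share of its change in bond order that C7-C8 has made at the transition state of the dimethylcarbamoyl member, 36%, is smaller than that at the transition state of the isopropoxy member, 43%. At the methylene end, the share of its change in bond order that O2-C9 has made at the transition state of the dimethylcarbamoyl member, 45%, is larger than that at the transition state of the isopropoxy member, 38%. The mean share of their change in bond order that the two forming bonds have made at the transition state of the dimethylcarbamoyl member, 41%, and that at the transition state of the isopropoxy member, 41%, are about the same. On the evenness of the bond changes, the synchronicity at the transition state of the isopropoxy member, 0.94, is larger than that at the transition state of the dimethylcarbamoyl member, 0.88. The end point of the isopropoxy member is `C=CCN1C[C@H](OC(C)C)CO1`. For the step as a whole, the reaction energy in electronic energy between the separate, relaxed molecules of the two sides at ωB97M-V/def2-TZVP//B3LYP-D3(BJ)/def2-SVP in the gas phase for the dimethylcarbamoyl member, -36.7 kcal/mol, is lower than that for the isopropoxy member, -32.0 kcal/mol. On the level of the geometries themselves, the barrier in electronic energy above the separated molecules at B3LYP-D3(BJ)/def2-SVP in the gas phase for the dimethylcarbamoyl member, -1.4 kcal/mol, is lower than that for the isopropoxy member, 11.4 kcal/mol.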